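`CC(C)/[CH:9]=[S+:5]/[O-:2].CS(=O)(=O)[C:8](C)=[CH2:7]`

The ring of reacting atoms at the saddle point of this step holds five atoms, C9, S5, O2, C7 and C8, and its shape is endo; the step as drawn is `CC(C)/[CH:9]=[S+:5]/[O-:2].CS(=O)(=O)[C:8](C)=[CH2:7]>>CC(C)[C@@H:9]1[S:5][O:2][CH2:7][C@:8]1(C)S(C)(=O)=O`. The step drawn here, read from left to right, is a 1,3-dipolar cycloaddition of a sulfine (a thiocarbonyl oxide) to an alkene.

The reactant on the left is a sulfine whose three reacting atoms run C9, S5, O2. C9 is drawn doubly bonded to S5 and bears one hydrogen and an isopropyl group. S5 carries the formal positive charge and O2 the formal negative charge, and neither of the two bears any further substituent. The other reactant is an alkene with a methylene end, C7, which bears two hydrogens and no other group. Its second carbon, C8, bears a methyl group and a methylsulfonyl group, so both substituents of the alkene stand on the same carbon.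

Two bonds form between the reactants. C9-C8 forms, joining the carbon of the sulfine to the substituted carbon of the alkene. O2-C7 forms, joining the oxygen of the sulfine to the methylene end. S5 stands between C9 and O2, so the two new bonds arise at the outer atoms of that three-atom unit, and each alkene carbon takes one of them. C9-S5 drops to a single bond. C8-C7 drops to a single bond. S5-O2 is drawn as a single line on both sides of the arrow.

The product is a saturated five-membered ring with the sequence C9, S5, O2, C7, C8, and the formal charges on S5 and O2 are absent from its drawing. In it C9 bears a hydrogen and the isopropyl group beside its ring bonds. C8 bears the methyl and methylsulfonyl groups beside its ring bonds and carries no hydrogen. C7 remains a methylene group. Both C9 and C8 are drawn as stereocentres.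

How far C9-C8 and O2-C7 have come at the saddle point lies beyond what the drawn structures show; that question takes the path traced from the saddle point down to both ends.

At B3LYP-D3(BJ)/def2-SVP in the gas phase: electronic energies, counted from the complex of the two partners; a bond's progress is the share made of its change in Wiberg bond order between the path's two ends. The barrier comes to 15.3 kcal/mol, the reaction energy to -26.2 kcal/mol. The saddle point has C9-C8 at 2.39 Å (bond order 0.33) and O2-C7 at 1.88 Å (bond order 0.49). At the saddle point the two forming bonds have come 41% of their way on the mean; its class, 299 steps computed alike, has a median of 37%, with eight of ten from 33% to 39%: this step lies over the upper end of that span. Up to a reaction energy of -30.6 kcal/mol, their median, these steps make up the more downhill half, with saddle points at a median of 36%; the other half at 38%: in this class the bonds have come less far at the saddle points of the more downhill steps; this step is of the less downhill half. Three classes, computed alike and ordered by their median reaction energies, each with that median and, behind it, the median of how far the bonds have come at its saddle points: a 1,3-dipolar cycloaddition of an azimine to an alkyne, 158 steps: -51.5 kcal/mol, 30%; this step's class, 299 steps: -30.6 kcal/mol, 37%; a cheletropic loss of sulfur dioxide from a 3-sulfolene to a diene, 408 steps: +1.1 kcal/mol, 54%. A next step of this step's class has 4 points to allow for around the class's median: eight of ten or more of its steps keep within that; less far the more downhill that next step is. The def2-SVP basis is too small for the bonds of oxidised sulfur. On the same geometries the more reliable ωB97M-V/def2-TZVP gives this step a barrier of 23.6 kcal/mol and a reaction energy of -20.6 kcal/mol. At ωB97M-V/def2-TZVP the median reaction energy for this step's class would be about -27 kcal/mol in place of -30.6 kcal/mol. At ωB97M-V/def2-TZVP the median reaction energy for the cheletropic loss of sulfur dioxide from a 3-sulfolene to a diene would be about +14 kcal/mol in place of +1.1 kcal/mol.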